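I start from the step as drawn: `C[Si](C)(C)[C:6]1=[CH:5][C@H:3](C)[C:1](=O)[O:4][CH2:7]1>>C[Si](C)(C)[C:6](/[CH:5]=[CH:3]/C)=[CH2:7].O=[C:1]=[O:4]`.

Two bonds have to break: C3-C1 and C7-O4. No bond forms as drawn. C3-C5 rises to a double bond. C6-C7 rises to a double bond. O4-C1 rises to a double bond. C5-C6 drops to a single bond. I check the ring in the reactant. It has six members: C1, C3, C5, C6, C7 and O4. C3 carries the methyl group, C6 carries the trimethylsilyl group, and C1 carries the carbonyl oxygen. C7 is the methylene between C6 and O4. Once both bonds are gone, C1 leaves with O4 and the carbonyl oxygen as carbon dioxide, `O=C=O`, and the four carbons that remain make up the diene `C=C(/C=C/C)[Si](C)(C)C`.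

The step drawn here, read from left to right, is a retro-hetero-Diels-Alder loss of carbon dioxide from a 3,6-dihydro-2-pyranone to a diene.

Two questions are open. How high is the saddle point of this step? And how far does that number differ from level to level? I take the saddle point and the minima on both sides as optimised at B3LYP-D3(BJ)/def2-SVP. Every other level here is a single point on those structures.

For the energies, the level is B3LYP-D3(BJ)/def2-SVP in the gas phase and the energies are given in electronic energy, unless something else is named; a barrier is counted from the reactant at its lowest located minimum.

I begin with the shifts, one level at a time. Set against B3LYP-D3(BJ)/def2-SVP, B3LYP/6-31G(d)//B3LYP-D3(BJ)/def2-SVP moves the barrier, counted from the reactant at its lowest located minimum, by 0.1 kcal/mol, which counts as about the same, both in electronic energy in the gas phase. Now a different basis set: set against B3LYP-D3(BJ)/def2-SVP, B3LYP-D3(BJ)/def2-TZVP//B3LYP-D3(BJ)/def2-SVP lowers the barrier, counted from the reactant at its lowest located minimum, by 2.7 kcal/mol, both in electronic energy in the gas phase. Next in line, set against B3LYP-D3(BJ)/def2-SVP, PBE0-D3(BJ)/def2-TZVP//B3LYP-D3(BJ)/def2-SVP raises the barrier, counted from the reactant at its lowest located minimum, by 3.0 kcal/mol, both in electronic energy in the gas phase. And for the last level, set against B3LYP-D3(BJ)/def2-SVP, M06-2X/def2-TZVP//B3LYP-D3(BJ)/def2-SVP raises the barrier, counted from the reactant at its lowest located minimum, by 7.0 kcal/mol, both in electronic energy in the gas phase.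

Where does the saddle point stand, then? I keep the same order of levels. The calculation starts from a barrier in electronic energy above the reactant at its lowest located minimum at B3LYP-D3(BJ)/def2-SVP in the gas phase that comes to 39.0 kcal/mol. Next comes a barrier in electronic energy above the reactant at its lowest located minimum at B3LYP/6-31G(d)//B3LYP-D3(BJ)/def2-SVP in the gas phase that comes to 38.9 kcal/mol. I then read a barrier in electronic energy above the reactant at its lowest located minimum at B3LYP-D3(BJ)/def2-TZVP//B3LYP-D3(BJ)/def2-SVP in the gas phase that comes to 36.3 kcal/mol. Then comes a barrier in electronic energy above the reactant at its lowest located minimum at PBE0-D3(BJ)/def2-TZVP//B3LYP-D3(BJ)/def2-SVP in the gas phase that comes to 42.0 kcal/mol. The fifth entry is a barrier in electronic energy above the reactant at its lowest located minimum at M06-2X/def2-TZVP//B3LYP-D3(BJ)/def2-SVP in the gas phase that comes to 46.0 kcal/mol.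

One question remains: how do the two ends of the step compare, with the ring on one side and the diene plus carbon dioxide on the other? I walk the levels once more. The computed value opens with a 2.8 kcal/mol reaction energy in electronic energy between the separate, relaxed molecules of the two sides at B3LYP-D3(BJ)/def2-SVP in the gas phase. Beside it stands a -0.8 kcal/mol reaction energy in electronic energy between the separate, relaxed molecules of the two sides at B3LYP/6-31G(d)//B3LYP-D3(BJ)/def2-SVP in the gas phase. I then have a -3.7 kcal/mol reaction energy in electronic energy between the separate, relaxed molecules of the two sides at B3LYP-D3(BJ)/def2-TZVP//B3LYP-D3(BJ)/def2-SVP in the gas phase. Next comes a 4.8 kcal/mol reaction energy in electronic energy between the separate, relaxed molecules of the two sides at PBE0-D3(BJ)/def2-TZVP//B3LYP-D3(BJ)/def2-SVP in the gas phase. The fifth entry is a 2.4 kcal/mol reaction energy in electronic energy between the separate, relaxed molecules of the two sides at M06-2X/def2-TZVP//B3LYP-D3(BJ)/def2-SVP in the gas phase.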